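As drawn, the reactant `C=[C:6]([CH:2]=O)[CH:4](C)[O:1]N` is built around the alkene carbon C6. It carries a terminal methylene group, the formyl carbon C2 and the saturated carbon C4. C4 in turn bears a methyl group and the oxygen O1, and O1 holds an amino group. The products are the allene `C=[C:6]=[CH:4]C` and the formate `N[O:1][CH:2]=O`. To get from one side to the other, C2-O1 forms, C6-C2 breaks and C4-O1 breaks, while C4-C6 rises to a double bond. The formyl group thus passes from carbon to oxygen, and the atoms O1, C2, C6 and C4 make up a ring of four atoms at the transition state.

From the structures alone, the forecaster reasoned that a four-centre arrangement allows only poor orbital overlap, so the barrier should be large. The forecaster judged C4-O1 to be the weakest bond of the ring, since O1 carries the amino group and C4 is allylic. It reasoned that stretching this bond would be the cheapest way in. The forecaster thought C6-C2 to be a strong bond to an unsaturated carbon, which should give way only once O1 had attached to C2. The forecaster therefore pictured two phases behind one saddle point: a lengthening of C4-O1 was expected to open the path, and the closing of O1 on C2 with the loss of C6-C2 was expected to complete it. The forecaster argued that the transition state should lie late, because the strong carbon-carbon bond would go at the end.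

Two conventions are needed for what the calculation adds. For the energies, unless something else is named, an energy here is an electronic energy at B3LYP-D3(BJ)/def2-SVP in the gas phase, and a barrier is counted from the minimum at the reactant end of the path. For the bonds, by bond order is meant the Wiberg bond order in the IAO basis, by charge the IAO charge.

The place to start is the four-atom ring at the opening of the stretch, with attention to the distance between O1 and the formyl carbon: 1% into the stretch of the path in which the bonds change, the electronic energy at B3LYP-D3(BJ)/def2-SVP in the gas phase stands at 19.1 kcal/mol above the minimum at the reactant end of the path; C2-O1 is 2.19 Å long (bond order 0.09), C6-C2 is 1.50 Å long (0.97), C4-O1 is 1.46 Å long (0.90).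

How high does the path go from there? The top of the profile corresponds to a 62.6 kcal/mol barrier in electronic energy above the minimum at the reactant end of the path at B3LYP-D3(BJ)/def2-SVP in the gas phase. A single-point energy on the same geometries yields a 68.8 kcal/mol barrier in electronic energy above the minimum at the reactant end of the path at ωB97M-V/def2-TZVP//B3LYP-D3(BJ)/def2-SVP in the gas phase. Regarding the height, the blind forecast of 45.0 kcal/mol for the barrier in electronic energy above the minimum at the reactant end of the path at B3LYP-D3(BJ)/def2-SVP in the gas phase came out 17.6 kcal/mol too low.

Where on the path does this maximum stand? The transition state comes at 54% of the stretch of the path in which the bonds change. On the matter of its position, the blind forecast that the transition state would be late does not hold: judged by how far the bond changes have come, the transition state is central.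

In what sequence do the bonds change? In the calculation, C4-O1 reaches half of its change at 41% of the stretch of the path in which the bonds change, and C6-C2 reaches half of its change at 62% of that stretch. The blind forecast that C4-O1 would change before C6-C2 along the path holds: along the path C4-O1 changes before C6-C2. The new bond to oxygen can be set against the carbon-carbon bond as well: along the path C6-C2 lags behind C2-O1. As to the profile as a whole, the blind forecast that the path would run in two stages does not hold: the path has a single stage.

What remains is the product side of the saddle point, where the thing to look at is the separation of the formyl carbon from C6 and of O1 from C4: 75% into the stretch of the path in which the bonds change, the electronic energy at B3LYP-D3(BJ)/def2-SVP in the gas phase stands at 51.1 kcal/mol above the minimum at the reactant end of the path; C2-O1 is 1.43 Å long (bond order 0.88), C6-C2 is 2.14 Å long (0.19), C4-O1 is 2.39 Å long (0.03).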